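Bonds to keep straight in `C/[CH:1]=[CH:7]\Br.N#Cc1cccc([C:9](=[O:6])[O:3][OH:2])c1>>C[C@@H:1]1[C@H:7](Br)[O:2]1.N#Cc1cccc([C:9]([OH:6])=[O:3])c1`: C1-O2 and C7-O2 form, H2-O6 forms, and O2-H2 and O2-O3 break. That makes three bonds formed and two broken.

Reading the left side: C1 carries the methyl group, C7 carries the bromine, and the double bond joins C1 to C7. In the peracid, C9 holds O6 as its carbonyl oxygen and O3 as the link to the peroxide, while O2 is the outer oxygen and carries H2. On the right side, O2 closes a three-membered ring with C1 and C7, and the former H2 sits on O6. So C1-C7 drops to a single bond, O3-C9 rises to a double bond, and C9-O6 drops to a single bond. The cyano group and its ring are drawn alike on both sides.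

As drawn, from left to right, this step is an epoxidation of an alkene by a peracid (the Prilezhaev reaction).

The saddle point and the minima on both sides were optimised at B3LYP-D3(BJ)/def2-SVP, and every other level here is a single point on those geometries. Open for me: how high is the barrier at each level, how far apart are the numbers, and what does the whole step come to? The level here is B3LYP-D3(BJ)/def2-SVP in the gas phase and the kind of energy electronic energy, save where another is named; a barrier is measured from the separated molecules.

Start with the optimised saddle point, which has a barrier in electronic energy above the separated molecules at B3LYP-D3(BJ)/def2-SVP in the gas phase that comes to 12.5 kcal/mol. The first single point gives a barrier in electronic energy above the separated molecules at M06-2X/6-31G(d)//B3LYP-D3(BJ)/def2-SVP in the gas phase that comes to 26.0 kcal/mol. The second single point gives a barrier in electronic energy above the separated molecules at ωB97X-D/def2-SVP//B3LYP-D3(BJ)/def2-SVP in the gas phase that comes to 22.6 kcal/mol.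

Now the two ends of the step, products against reactants. The calculation has a reaction energy in electronic energy between the separate, relaxed molecules of the two sides at B3LYP-D3(BJ)/def2-SVP in the gas phase that comes to -50.2 kcal/mol. Next to it stands a reaction energy in electronic energy between the separate, relaxed molecules of the two sides at M06-2X/6-31G(d)//B3LYP-D3(BJ)/def2-SVP in the gas phase that comes to -55.8 kcal/mol. The last entry for my notes is a reaction energy in electronic energy between the separate, relaxed molecules of the two sides at ωB97X-D/def2-SVP//B3LYP-D3(BJ)/def2-SVP in the gas phase that comes to -55.5 kcal/mol.

Back to the barrier for the shifts, taking the levels in the same order. For the first single point, in electronic energy in the gas phase, the change from B3LYP-D3(BJ)/def2-SVP to M06-2X/6-31G(d)//B3LYP-D3(BJ)/def2-SVP raises the barrier, counted from the separated molecules, by 13.5 kcal/mol. For the second, in electronic energy in the gas phase, the change from B3LYP-D3(BJ)/def2-SVP to ωB97X-D/def2-SVP//B3LYP-D3(BJ)/def2-SVP raises the barrier, counted from the separated molecules, by 10.1 kcal/mol.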